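What actually changes in this ring closure when the 4-fluorophenyl group is swapped for a tert-butyl group?

Both reactions close the same carbon frame. The 4-fluorophenyl member runs as `Fc1ccc([C+]([CH:4]=[CH2:1])[CH:3]=[CH2:9])cc1>>Fc1ccc(C2=[CH:3][CH2:9][CH2:1][CH+:4]2)cc1`, and the tert-butyl member runs as `CC(C)(C)[C+]([CH:4]=[CH2:1])[CH:3]=[CH2:9]>>CC(C)(C)C1=[CH:3][CH2:9][CH2:1][CH+:4]1`. In each, a cationic carbon carries two vinyl arms: one is C4 and C1, the other is C3 and C9. C1-C9 forms, while C1-C4 and C3-C9 each drop to a single bond and the bond from that cationic carbon to C3 rises to a double bond.

One thing differs, and that is the group on the cationic carbon. That carbon links C3 and C4, and neither C1 nor C9 carries the group. The two ends of the new bond are each one atom beyond the links to that carbon.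

Let us put the open points as questions. How high is the barrier for each member? Where along the path does each transition state stand? What charge sits on the two closing ends? And where does each step end?

Before any numbers, a word on the energies: what follows is electronic energy at ωB97M-V/def2-TZVP on geometries from B3LYP-D3(BJ)/def2-SVP in the gas phase, with each barrier counted from the reactant at its lowest located minimum, wherever nothing else is named. Now the barrier. In the calculation, going from the 4-fluorophenyl member to the tert-butyl member lowers the barrier in electronic energy above the reactant at its lowest located minimum at ωB97M-V/def2-TZVP//B3LYP-D3(BJ)/def2-SVP in the gas phase by 5.7 kcal/mol, from 12.4 kcal/mol to 6.7 kcal/mol.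

Next, look at the two transition states. Along the path, the transition state of the 4-fluorophenyl member is central, while the transition state of the tert-butyl member is early.

For the closing ends we need charges, and charges are IAO charges and bond orders are Wiberg bond orders in the IAO basis, at B3LYP-D3(BJ)/def2-SVP. Start with C1: the charge on C1 at the transition state of the 4-fluorophenyl member, -0.18 e, and that at the transition state of the tert-butyl member, -0.17 e, are about the same. At the other closing end, the 4-fluorophenyl member shows -0.18 e on C9 at the transition state of the 4-fluorophenyl member, and the tert-butyl member shows -0.16 e on C9 at the transition state of the tert-butyl member.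

Where does each step end? As computed, the reaction energy in electronic energy between the reactant and the product, each at its lowest located minimum at ωB97M-V/def2-TZVP//B3LYP-D3(BJ)/def2-SVP in the gas phase for the tert-butyl member, -22.2 kcal/mol, is lower than that for the 4-fluorophenyl member, -12.3 kcal/mol.

Finally, take the same two barriers at the level that supplied the geometries. The barrier in electronic energy above the reactant at its lowest located minimum at B3LYP-D3(BJ)/def2-SVP in the gas phase for the 4-fluorophenyl member, 14.9 kcal/mol, is higher than that for the tert-butyl member, 7.8 kcal/mol.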